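Which groups sit on and next to the reacting atoms in `c1ccc([C:6]#[N+:3][CH2-:1])cc1.COC(=O)OC[C:7]#[CH:4]>>COC(=O)OC[C:7]1=[CH:4][C:6](c2ccccc2)=[N:3][CH2:1]1`? A phenyl ring sits on C6, and C6 carries a triple bond to N3. N3 bears the formal positive charge and is bonded to C1, a methylene end with the formal negative charge. In the other molecule, C4 and C7 are the two carbons of a triple bond. C4 is the terminal carbon and carries one hydrogen. C7 carries a methylene group whose oxygen belongs to a methyl carbonate group.

As drawn, from left to right, this step is a 1,3-dipolar cycloaddition of a nitrile ylide to an alkyne.

What stands on each side? The left side has two molecules, the nitrile ylide and the alkyne, each with its own substituent. The right side has one molecule. Its five-membered ring holds one nitrogen and four carbons, in the sequence C1, N3, C6, C4, C7.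

Which bonds are new? Two bonds form. C6-C4 forms between the carbon with the phenyl ring and the terminal carbon of the alkyne. C1-C7 forms between the methylene end and the carbon with the carbonate side chain, and this new bond closes the ring.

What is gone from the left side? No atom leaves either molecule, and the drawing has no bond that breaks outright. Both triple bonds are gone. C4-C7 is drawn triple in the alkyne and double in the ring. The carbon-nitrogen triple bond of the nitrile ylide is likewise a double bond in the ring. The formal charges on N3 and C1 are gone too, and the product is drawn as a neutral structure with no charges.

The energies are electronic, in the gas phase; a reaction energy is the difference between the separate, relaxed molecules of the two sides; the geometries come from B3LYP-D3(BJ)/def2-SVP and stay the same at both levels. For this step the calculation gives a reaction energy of -96.7 kcal/mol at B3LYP-D3(BJ)/def2-SVP and of -99.1 kcal/mol at ωB97M-V/def2-TZVP: a shift of -2.4 kcal/mol. In this class, with 296 steps counted, the shift has a median of -2.9 kcal/mol, eight of ten from -4.5 kcal/mol to -2.2 kcal/mol; among those counted, this step lies inside that span. For a further step of this class, take 2.9 kcal/mol off its reaction energy at B3LYP-D3(BJ)/def2-SVP to estimate the one at ωB97M-V/def2-TZVP, give or take 1.6 kcal/mol, that span's farthest reach from its median; it is the shift's spread that the margin measures: how near either level comes to the true value is another matter. Applied to this step, the rule turns -96.7 kcal/mol into -99.6 kcal/mol (less 2.9 kcal/mol); the value computed at ωB97M-V/def2-TZVP is -99.1 kcal/mol, a gap of 0.5 kcal/mol, inside the margin.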